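A: Start with `O=[C:7]1[CH2:3][C@@H:1](C(F)(F)F)[O:6]1`. It is a four-membered ring made of C7, C3, C1 and O6. C7 carries an oxygen outside the ring, C3 is a methylene, and C1 bears the trifluoromethyl group and sits next to O6.
B: And what must happen to reach `[CH2:3]=[C:7]=O` and `[O:6]=[CH:1]C(F)(F)F`?
A: C3-C1 breaks and O6-C7 breaks. C3-C7 rises to a double bond, and C1-O6 rises to a double bond.
B: What would one say from the drawing alone?
A: A forecaster reasoned that opening the small ring should help. It reasoned that two sigma bonds would be traded for two pi bonds, and that the cumulated product would be an unhappy species. It thought the trifluoromethyl group would leave the aldehyde with a weak pi bond, so the fragmentation was expected to cost energy.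
B: How did it approach the height of the saddle point?
A: The forecaster argued that a symmetric four-centre opening should be forbidden, so one bond would have to run ahead of the other. It judged that either choice would put costly charge on the ring, and that the saddle point should therefore lie above the products.
B: Then fix a convention.
A: Here it is: energies are given in electronic energy at ωB97M-V/def2-TZVP//B3LYP-D3(BJ)/def2-SVP in the gas phase, unless something else is named, and a barrier is counted from the reactant at its lowest located minimum. For the saddle point the calculation finds a barrier in electronic energy above the reactant at its lowest located minimum at ωB97M-V/def2-TZVP//B3LYP-D3(BJ)/def2-SVP in the gas phase that comes to 58.9 kcal/mol.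
B: On that height, the blind forecast of 52.0 kcal/mol for the barrier in electronic energy above the reactant at its lowest located minimum at ωB97M-V/def2-TZVP//B3LYP-D3(BJ)/def2-SVP in the gas phase came out 6.9 kcal/mol too low. What of the two fragments?
A: The blind forecast of 28.0 kcal/mol for the reaction energy in electronic energy between the separate, relaxed molecules of the two sides at ωB97M-V/def2-TZVP//B3LYP-D3(BJ)/def2-SVP in the gas phase came out 9.6 kcal/mol too low.
B: From where else can the climb be counted?
A: The path itself ends in a minimum, which yields a barrier in electronic energy above the minimum at the reactant end of the path at ωB97M-V/def2-TZVP//B3LYP-D3(BJ)/def2-SVP in the gas phase that comes to 58.9 kcal/mol.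
B: Now other functionals on the same geometries.
A: Side by side, with the saddle point and the minima on both sides kept as optimised at B3LYP-D3(BJ)/def2-SVP, the barrier in electronic energy above the reactant at its lowest located minimum in the gas phase comes to 56.9 kcal/mol at B3LYP-D3(BJ)/def2-SVP, 59.3 kcal/mol at M06-2X/def2-TZVP, 62.9 kcal/mol at PBE0-D3(BJ)/def2-SVP, 64.6 kcal/mol at ωB97X-D/def2-SVP and 58.9 kcal/mol at ωB97M-V/def2-TZVP.
B: And a surrounding medium?
A: For the polar case, going from the gas phase to the SMD (solvation model based on density) continuum model of acetonitrile at B3LYP-D3(BJ)/def2-SVP, in electronic energy, raises the barrier, counted from the reactant at its lowest located minimum, by 1.7 kcal/mol. For the other solvent, going from the gas phase to the SMD (solvation model based on density) continuum model of toluene at B3LYP-D3(BJ)/def2-SVP, in electronic energy, raises the barrier, counted from the reactant at its lowest located minimum, by 1.1 kcal/mol.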